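The reactant `C=[N:5]C(N)[CH:8]=[C:9]=[CH2:6]` is an open chain. Its imine nitrogen N5 carries a terminal methylene group by a double bond and is joined by a single bond to a saturated carbon that also bears an amino group. The same saturated carbon is bonded to C8, the inner end of an allene unit whose central carbon is C9 and whose terminal methylene carbon is C6. In the product `C=[N+:5]1[C@@H](N)[CH-:8][C:9]1=[CH2:6]` the chain has closed into a ring of four atoms made of N5, the amino-bearing carbon, C8 and C9. The drawing places a positive formal charge on N5, which keeps its double bond to the outer methylene group, and a negative formal charge on C8. One new bond is needed for this closure: N5-C9 forms. In the same step C8-C9 drops to a single bond. C6 stays outside the ring as a methylene group on C9. The reacting atoms form a ring of four atoms at the transition state.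

How high is the barrier of such a closure, judged before the case itself is treated? A set of related reactions offers a starting value.

What makes these reactions one class: N5-C9 forms, and C8-C9 and C6-C9 change their bond order; one reactant molecule; the RGD1 data set, computed anew at B3LYP-D3(BJ)/def2-SVP. Nothing else is shared by rule. The numbers of the class are counted over 33 of the reactions of this class from the RGD1 data set that we have computed anew, drawn by lot, each with a path of our own that joins its two ends.

For what comes next, energies are given in electronic energy at ωB97M-V/def2-TZVP//B3LYP-D3(BJ)/def2-SVP in the gas phase, unless something else is named, and a barrier is counted from the minimum at the reactant end of the path. The spread of the class runs from a 10th-percentile barrier of the class of 50.2 kcal/mol in electronic energy above the minimum at the reactant end of the path to a 90th-percentile barrier of the class of 87.7 kcal/mol. Between these two values stands the anchor, a median barrier of the class of 62.9 kcal/mol. The companion quantity for the end of the path is a median reaction energy of the class of 52.7 kcal/mol in electronic energy.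

How well does a median of this kind serve for a single reaction that has been set aside? For the present closure, the class card's estimate of 64.0 kcal/mol for the barrier in electronic energy above the minimum at the reactant end of the path at ωB97M-V/def2-TZVP//B3LYP-D3(BJ)/def2-SVP in the gas phase, made without this reaction, came out 20.9 kcal/mol too high. The reliability of the procedure over the counted reactions is stated by a mean absolute error of 12.5 kcal/mol for the card's own estimate of the barrier in electronic energy (the median of the other members), each member left out in turn. As a count of close hits, for 9% of the members the left-out estimate lies within two kcal/mol of the calculated barrier.

What does the ring closure itself cost? The located saddle point corresponds to a barrier of 43.1 kcal/mol in electronic energy above the minimum at the reactant end of the path at ωB97M-V/def2-TZVP//B3LYP-D3(BJ)/def2-SVP in the gas phase. The charge-separated four-membered ring at the product end corresponds to a reaction energy of 33.1 kcal/mol in electronic energy between the minima at the two ends of the path at ωB97M-V/def2-TZVP//B3LYP-D3(BJ)/def2-SVP in the gas phase. On the position along the path, the transition state is late.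

How close have N5 and C9 come at the saddle point? The class supplies a median N5-C9 length of 1.84 Å at the transition states of the class. Applied to this reaction, the class card's estimate of 1.85 Å for N5-C9 at the transition state, made without this reaction, came out 0.10 Å too long. The optimised saddle-point geometry has N5-C9 at 1.75 Å at the transition state.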